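Study notes, one step. In the reactant `Fc1cccc(-[c:3]2[cH:11]cc[c:10]([O:1][CH2:8][CH:7]=[CH2:5])[cH:4]2)c1`, O1 sits on ring carbon C10 and carries the allyl chain, with C8 as its methylene end, C7 in the middle and C5 as the terminal alkene carbon. C10 has the ring CH C4 as a neighbour. The other neighbour of C4 is C3, and C3 bears the fluorophenyl group.

The reaction as drawn is `Fc1cccc(-[c:3]2[cH:11]cc[c:10]([O:1][CH2:8][CH:7]=[CH2:5])[cH:4]2)c1>>Fc1cccc([C:3]2=[CH:11]C=C[C:10](=[O:1])[C@@H:4]2[CH2:5][CH:7]=[CH2:8])c1`. C4-C5 forms and O1-C8 breaks. C10-O1 rises to a double bond, C8-C7 rises to a double bond, and C7-C5 drops to a single bond. C4 ends up as a ring carbon carrying one hydrogen and the allyl chain, and the ring is a cyclohexadienone. As drawn, from left to right, this step is a Claisen-type [3,3]-sigmatropic rearrangement of an allyl vinyl or allyl aryl ether, sulfide or amine. The transition state here is a boat.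

The forecaster reasoned that a boat would pay a penalty against a chair. It reasoned that the aryl group on C3 would raise the barrier slightly further. The fluorine was thought to be too remote to matter. The forecaster expected the product to lie above the ether. It reasoned that the new carbonyl would leave the loss of the aromatic ring only partly repaid. Conjugation of the aryl group with the new diene and carbonyl should offset part of that loss.

So, how high is the saddle point? For everything below, barriers are counted from the reactant at its lowest located minimum; unless something else is named they are given in electronic energy, in the gas phase, at ωB97M-V/def2-TZVP//B3LYP-D3(BJ)/def2-SVP. The calculation finds a barrier of 44.3 kcal/mol in electronic energy above the reactant at its lowest located minimum at ωB97M-V/def2-TZVP//B3LYP-D3(BJ)/def2-SVP in the gas phase. The blind forecast of 37.0 kcal/mol for the barrier in electronic energy above the reactant at its lowest located minimum at ωB97M-V/def2-TZVP//B3LYP-D3(BJ)/def2-SVP in the gas phase was 7.3 kcal/mol too low.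

Now the kinds of energy, one at a time. Next comes a barrier of 42.6 kcal/mol in electronic energy with zero-point energy above the reactant at its lowest located minimum at ωB97M-V/def2-TZVP//B3LYP-D3(BJ)/def2-SVP in the gas phase. Enthalpy brings a barrier of 42.4 kcal/mol in enthalpy above the reactant at its lowest located minimum at ωB97M-V/def2-TZVP//B3LYP-D3(BJ)/def2-SVP in the gas phase. The free energy of activation is the free-energy difference between the saddle point and the reactant, the quantity that enters a rate constant. The harmonic treatment shows a barrier of 43.3 kcal/mol in free energy (harmonic, 1 atm) above the reactant at its lowest located minimum at ωB97M-V/def2-TZVP//B3LYP-D3(BJ)/def2-SVP in the gas phase. A change of standard state brings a barrier of 43.3 kcal/mol in free energy (harmonic, 1 M) above the reactant at its lowest located minimum at ωB97M-V/def2-TZVP//B3LYP-D3(BJ)/def2-SVP in the gas phase. Treating the low modes differently gives a barrier of 43.0 kcal/mol in free energy (low modes after Grimme, 1 atm) above the reactant at its lowest located minimum at ωB97M-V/def2-TZVP//B3LYP-D3(BJ)/def2-SVP in the gas phase. The same treatment with the other standard state gives a barrier of 43.0 kcal/mol in free energy (low modes after Grimme, 1 M) above the reactant at its lowest located minimum at ωB97M-V/def2-TZVP//B3LYP-D3(BJ)/def2-SVP in the gas phase.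

Then the level of theory: the barrier in electronic energy above the reactant at its lowest located minimum in the gas phase, always with the saddle point and the minima on both sides as optimised at B3LYP-D3(BJ)/def2-SVP, comes to 37.2 kcal/mol at B3LYP-D3(BJ)/def2-SVP, 46.0 kcal/mol at M06-2X/def2-TZVP, 43.8 kcal/mol at ωB97X-D/def2-TZVP and 44.3 kcal/mol at ωB97M-V/def2-TZVP. Taking the shifts one at a time, set against B3LYP-D3(BJ)/def2-SVP, M06-2X/def2-TZVP//B3LYP-D3(BJ)/def2-SVP raises the barrier, counted from the reactant at its lowest located minimum, by 8.8 kcal/mol, both in electronic energy in the gas phase. The second shift goes beside it: set against B3LYP-D3(BJ)/def2-SVP, ωB97X-D/def2-TZVP//B3LYP-D3(BJ)/def2-SVP raises the barrier, counted from the reactant at its lowest located minimum, by 6.6 kcal/mol, both in electronic energy in the gas phase.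

Where does the step lead? The path ends on a reaction energy in electronic energy between the minima at the two ends of the path at ωB97M-V/def2-TZVP//B3LYP-D3(BJ)/def2-SVP in the gas phase that comes to 9.6 kcal/mol. The geometry's own level has a reaction energy in electronic energy between the minima at the two ends of the path at B3LYP-D3(BJ)/def2-SVP in the gas phase that comes to 10.2 kcal/mol. Last stands a reaction energy in electronic energy between the separate, relaxed molecules of the two sides at ωB97M-V/def2-TZVP//B3LYP-D3(BJ)/def2-SVP in the gas phase that comes to 8.4 kcal/mol. The blind forecast of 4.0 kcal/mol for the reaction energy in electronic energy between the separate, relaxed molecules of the two sides at ωB97M-V/def2-TZVP//B3LYP-D3(BJ)/def2-SVP in the gas phase was 4.4 kcal/mol too low.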